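`O=[C:8]=[C:6](Cl)Cl.CC(=O)N(C)[C:7]#[C:1]C(F)(F)F`

Two chlorine atoms sit on C6 of the ketene `O=[C:8]=[C:6](Cl)Cl`, and its neighbour C8 carries the doubly bonded oxygen. In the alkyne `CC(=O)N(C)[C:7]#[C:1]C(F)(F)F`, C7 bears a nitrogen that also holds a methyl group and an acetyl group, which makes that nitrogen an amide nitrogen, while C1 bears a trifluoromethyl group. None of these four reacting carbons carries a hydrogen. The reaction as drawn joins the two molecules into `CC(=O)N(C)[C:7]1=[C:1](C(F)(F)F)[C:6](Cl)(Cl)[C:8]1=O`. The step drawn here, read from left to right, is a [2+2] cycloaddition of a ketene with an alkyne to a cyclobutenone. C6, the carbon with the chlorines, forms a new bond to C1, the carbon with the trifluoromethyl group. C8, the carbon with the oxygen, forms a new bond to C7, the carbon with the nitrogen. The drawn product has a ring of four atoms, running C7, C1, C6, C8 and back to C7. C6-C8 drops to a single bond from the double bond of the ketene. C7-C1, drawn as a triple bond in the alkyne, is a double bond in the product. C6 has three neighbours in the ketene and four in the product, all joined by single bonds. C8 has two neighbours in the ketene and three in the product, where it is a ketone carbon flanked by C6 and C7. The barriers told here are electronic energies, all at B3LYP-D3(BJ)/def2-SVP; no structure was relaxed in a solvent model: each such model acts on the gas-phase geometries as they are; every barrier is taken from the separated molecules. For this step the calculation gives a barrier of 14.1 kcal/mol in the gas phase and of 13.3 kcal/mol in a conductor-like polarizable continuum model of acetonitrile, a shift of -0.8 kcal/mol with the change of medium. Across the 99 steps counted in this class, the barrier shifts by a median of -1.7 kcal/mol, in eight of ten steps by -3.1 kcal/mol to -0.4 kcal/mol; this step, itself counted, lies within that span. When a further step of the class is taken up, the estimate of the barrier in the conductor-like model of acetonitrile is the value in the gas phase less 1.7 kcal/mol, in most cases within 1.4 kcal/mol, the farthest that the span runs from its median; the margin tells how well the one medium's barrier can stand in for the other's, nothing on the continuum model's accuracy; more than half of the median shift is margin here (1.4 kcal/mol of 1.7 kcal/mol): the direction carries to a further step, the size much less so. Carried out on this step, the rule gives 14.1 kcal/mol less 1.7 kcal/mol, that is 12.4 kcal/mol, while the conductor-like model of acetonitrile gives 13.3 kcal/mol; the two lie 0.9 kcal/mol apart, inside the margin; had nothing been taken off, only 0.8 kcal/mol would lie between the two: this step is served better without the rule.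

How often such an estimate holds was counted on some computed cases of the class; for further cases it may hold less often.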